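Notes on this step: `C[Si:8](C)(C)[N:4](C1CC1)[CH:5]=[O:7]>>C[Si:8](C)(C)[O:7]/[CH:5]=[N:4]/C1CC1`.

The forecaster's first thought on seeing these structures was that silicon could expand its coordination. As drawn, from left to right, this step is a 1,3-shift of a silyl group from nitrogen to oxygen.

Reading the drawing, Si8 carries three methyl groups and starts on N4. N4 also bears a cyclopropyl ring and C5, and C5 carries O7. Si8-N4 breaks and Si8-O7 forms, so Si8 moves along the chain of N4, C5 and O7. N4-C5 rises to a double bond and C5-O7 drops to a single bond.

The forecaster pictured silicon as roughly trigonal-bipyramidal at the transition state, mistakenly with both N4 and O7 apical; since C5 bridges them, at most one of them can be apical. It reasoned that both partial bonds would be long, with silicon shared between nitrogen and oxygen. The forecaster argued that the nitrogen lone pair would already be delocalized onto the carbonyl, and that O7 should then be a ready acceptor for silicon. It expected the new carbon-nitrogen double bond to be partly present from the outset. The forecaster judged that a cyclic path through Si8, N4, C5 and O7 would still carry a cost, and that a partly broken silicon-nitrogen bond would add to it. It reasoned that this cost would fix the height of the barrier. The forecaster expected Si8-N4 to be stretched from its normal length and Si8-O7 to be similarly elongated relative to the product. The forecaster reasoned that the two sides would be close in stability, so the transition state should lie roughly midway between them.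

Energies next. The level is ωB97M-V/def2-TZVP//B3LYP-D3(BJ)/def2-SVP in the gas phase and the energies are given in enthalpy, unless something else is named; a barrier is counted from the reactant at its lowest located minimum. For the overall step, the calculation has a 0.7 kcal/mol reaction energy in enthalpy between the separate, relaxed molecules of the two sides at ωB97M-V/def2-TZVP//B3LYP-D3(BJ)/def2-SVP in the gas phase. The climb comes out as an 18.4 kcal/mol barrier in enthalpy above the reactant at its lowest located minimum at ωB97M-V/def2-TZVP//B3LYP-D3(BJ)/def2-SVP in the gas phase. The blind forecast of 27.0 kcal/mol for the barrier in enthalpy above the reactant at its lowest located minimum at ωB97M-V/def2-TZVP//B3LYP-D3(BJ)/def2-SVP in the gas phase came out 8.6 kcal/mol too high.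

Now the geometry. On the nitrogen side the computed path has Si8-N4 measuring 1.81 Å at the reactant end of the path and Si8-N4 measuring 2.08 Å at the transition state. The forecast of 2.05 Å for Si8-N4 came out 0.03 Å too short, which counts as a hit. On the oxygen side the optimised structures have Si8-O7 measuring 1.73 Å at the product end of the path and Si8-O7 measuring 2.00 Å at the transition state. Checking that distance, the forecast of 2.02 Å for Si8-O7 came out 0.02 Å too long, which counts as a hit.

Next, how far the bonding has moved. By bond order is meant the Wiberg bond order in the IAO basis, by charge the IAO charge, at B3LYP-D3(BJ)/def2-SVP. The two bonds on silicon show an Si8-O7 bond order of 0.41 at the transition state and an Si8-N4 bond order of 0.42. The pair around C5 shows an N4-C5 bond order of 1.56 and a C5-O7 bond order of 1.35. Counted as progress along the path, Si8-O7 has made 57% of its change in bond order. For the bond to nitrogen, Si8-N4 has made 45% of its change in bond order. The two forming and breaking bonds have made 51% of their change in bond order on average. As for where the saddle point sits on the path, the blind forecast that the transition state would be central holds: this is a central transition state.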